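`CC[CH2:7][C:8](C)(C)[N+:3](=[O:9])[O-:1]`

Which groups sit at the reacting atoms? C8 carries two methyl groups and a nitro group, and it is bonded to C7. C7 carries an ethyl group and two hydrogens, one of them H7. The nitrogen of the nitro group is N3, with a formal positive charge; it bears O9 through a double bond and O1 through a single bond, and O1 has a formal negative charge.

The step as drawn is `CC[CH2:7][C:8](C)(C)[N+:3](=[O:9])[O-:1]>>CC[CH:7]=[C:8](C)C.[N:3](=[O:9])[OH:1]`.

As drawn, from left to right, this step is a five-centre loss of nitrous acid from a nitroalkane.

What stands on each side? The left side holds one molecule, the nitroalkane. The right side holds two: an alkene, with the ethyl group on C7 and both methyl groups on C8, and nitrous acid, in which O1 carries the former H7 and no atom has a formal charge.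

Which bonds change? H7 passes from C7 to O1: H7-O1 forms and H7-C7 breaks. C8-N3 breaks as well, and C7-C8 rises to a double bond.

One set of geometries, optimised at B3LYP-D3(BJ)/def2-SVP, serves both levels; electronic energies in the gas phase are used throughout; by reaction energy is meant the difference between the separate, relaxed molecules of the two sides. From B3LYP/def2-SVP to B3LYP-D3(BJ)/def2-SVP this step's reaction energy goes from 21.5 kcal/mol to 27.1 kcal/mol, a shift of +5.6 kcal/mol. Among the 66 steps counted for this class, the shift has a median of +4.7 kcal/mol, eight of ten from +3.8 kcal/mol to +6.8 kcal/mol; this step is among those counted and lies inside that span. With a further step of this class in hand, add 4.7 kcal/mol to the value at B3LYP/def2-SVP, and the result estimates its reaction energy at B3LYP-D3(BJ)/def2-SVP, allowing 2.1 kcal/mol, that span's farthest reach from its median; what the margin covers is the shift's spread among the counted steps, not the error of either level. This step by the rule: 21.5 kcal/mol plus 4.7 kcal/mol comes to 26.2 kcal/mol; the value computed at B3LYP-D3(BJ)/def2-SVP is 27.1 kcal/mol, a gap of 0.9 kcal/mol, inside the margin.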